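`FC(F)[C:9](=[CH2:7])[N-:3][N+:2]#[C:8]c1ccccc1>>FC(F)[C:9]1=[N:3][N:2]=[C:8](c2ccccc2)[CH2:7]1`

`N#Cc1ccc([C:9](=[CH2:7])[N-:3][N+:2]#[C:8]c2ccccc2)cc1>>N#Cc1ccc([C:9]2=[N:3][N:2]=[C:8](c3ccccc3)[CH2:7]2)cc1`

One class holds both reactions shown: taken from left to right as drawn, either one is a 1,5-electrocyclisation of an N-vinyl nitrile imine.

Both reactions share one reacting skeleton, with a phenyl ring on C8 in each. On the left-hand side of each stands an open chain: the methylene carbon C7 is doubly bonded to C9, C9 is bonded to N3, N3 to N2, and N2 is triply bonded to C8, with a formal negative charge on N3 and a formal positive charge on N2. On the right-hand side stands a five-membered ring of C9, N3, N2, C8 and C7, which carries no formal charges and has C7 as its methylene carbon.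

The right-hand side has one new bond: C8-C7 forms and closes the ring. No connection between labelled atoms is gone. Among the drawn bond orders, N3-C9 rises to a double bond and C9-C7 drops to a single bond, while C8-N2, triple on the left-hand side, is double on the right-hand side.

The members differ in one group, which stands on C9 on each side, directly on an atom whose bonds change. In the difluoromethyl member, the carbon of the difluoromethyl group is bonded to C9 and bears the two fluorine atoms. In the 4-cyanophenyl member, a benzene ring is bonded to C9 through one ring carbon, and the cyano group stands further off, para to that bond.

The level B3LYP-D3(BJ)/def2-SVP and the gas phase are common to the four reaction energies; a reaction energy is, for both members, the difference between the reactant and the product, each at its lowest located minimum, left-hand side subtracted from right-hand side; two reaction energies within 1.0 kcal/mol of each other are too close to call; otherwise the more negative one is named as the lower; structures are not part of the comparison: reactants and products are those of B3LYP-D3(BJ)/def2-SVP, and so are the harmonic frequencies; the conditions behind a free energy are an ideal gas at 1 atm for each molecule, and 298.15 K.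

In electronic energy the difluoromethyl member shows a reaction energy of -38.7 kcal/mol, the 4-cyanophenyl member one of -41.1 kcal/mol: the 4-cyanophenyl member is lower in reaction energy by 2.4 kcal/mol.

In free energy the reaction energy of the difluoromethyl member is -35.1 kcal/mol and that of the 4-cyanophenyl member -37.1 kcal/mol, so that the 4-cyanophenyl member lies 2.0 kcal/mol lower.

Subtracting the difluoromethyl member's reaction energy from the 4-cyanophenyl member's gives the energy of a formal exchange: the 4-cyanophenyl member's reaction forwards, the difluoromethyl member's backwards.

The difluoromethyl member's reaction energy shifts by +3.6 kcal/mol between electronic energy and free energy; the 4-cyanophenyl member's shifts by +4.0 kcal/mol; the difference between the two changes by 0.4 kcal/mol, from -2.4 kcal/mol to -2.0 kcal/mol.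

From 59 reactions of this class 86 pairs were formed and counted: a pair's difference changes by a median of 0.3 kcal/mol, against 3.6 kcal/mol for a reaction energy alone, both as sizes; in eight pairs out of ten the change is 0.7 kcal/mol or less; ranking is possible in electronic energy for 54 pairs: in free energy the ranking comes out the same in 49, opposite in none, too close to call in 5; this pair was itself counted.

In the case of one more pair from this class, the difference in electronic energy is kept as the estimate in free energy, with 0.7 kcal/mol either way covering eight cases out of ten; the ranking is kept in 49 of 54 ranked pairs; for a single reaction energy the median shift is 3.6 kcal/mol, two times the difference's 0.3 kcal/mol or more; whether the harmonic treatment is right in itself, these counts do not say.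

Carried over unchanged, this pair's difference would be off by 0.4 kcal/mol, within the 0.7 kcal/mol allowed; in electronic energy as in free energy, the lower reaction energy belongs to the 4-cyanophenyl member.

How often such an estimate holds was counted on some computed cases of the class; for further cases it may hold less often.

On the same geometries the more reliable ωB97M-V/def2-TZVP gives electronic reaction energies of -50.5 kcal/mol for the difluoromethyl member and -51.3 kcal/mol for the 4-cyanophenyl member. By those values the two reaction energies are too close to rank. In free energy, by the same corrections as above, they become -46.9 kcal/mol for the difluoromethyl member and -47.3 kcal/mol for the 4-cyanophenyl member, so there the two reaction energies are too close to rank.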